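`C=[CH:8][C@H:2](C)[C:1](=O)[O:5]C`

Of the bonds around C8, C2, C1 and O5, which have to be made and which broken? Read it off the drawing: `C=[CH:8][C@H:2](C)[C:1](=O)[O:5]C>>C[CH:2]=[C:1]=O.C=[CH:8][O:5]C`. This step is classed by the bonds that change in it: a carbon-oxygen bond forms, a carbon-carbon bond breaks, a carbon-oxygen bond breaks and a carbon-carbon single bond becomes a double bond; the other members are steps that start from one molecule, taken from two public data sets and computed anew, that share this pattern. Membership goes by the changing bonds and by which of them share an atom, not by what else the molecule bears; the largest member has 10 non-hydrogen atoms.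

Start with the reactant. You have one molecule, an ester with a methyl group on O5. C1 is the carbonyl carbon: it bears the carbonyl oxygen, O5 and C2. And what does C2 bear? A hydrogen, a methyl group, C1 and C8; as drawn it is a stereocentre with a defined configuration. C8 is the inner carbon of a vinyl group: it bears one hydrogen and a double bond to a terminal methylene, and its remaining bond runs to C2. Now the changes. C2-C8 breaks, which takes the vinyl group off C2, and C1-O5 breaks, which takes the methoxy group off C1. The new bond is C8-O5, and it joins those two groups. What do you get? Two molecules. One is methylketene: C2-C1 rises to a double bond, and C1 now has two double bonds, to C2 and to its oxygen. The other is methyl vinyl ether, in which C8 bears O5 in the place of C2. At the saddle point, C2, C1, O5 and C8 make a ring of four atoms.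

On geometries from B3LYP-D3(BJ)/def2-SVP throughout: electronic energies in the gas phase, with barriers from the minimum at the reactant end of the path. From B3LYP-D3(BJ)/def2-SVP to ωB97M-V/def2-TZVP this step's barrier goes from 93.5 kcal/mol to 97.8 kcal/mol: by +4.3 kcal/mol. In its class, 343 steps computed alike, the same change comes to +3.6 kcal/mol in the median and to between +0.9 kcal/mol and +6.6 kcal/mol in eight of ten: this step lies inside that span. For a next step of this class computed alike, add the class's median to its barrier at B3LYP-D3(BJ)/def2-SVP and allow 3.0 kcal/mol either way for the barrier at ωB97M-V/def2-TZVP: of the steps counted, eight of ten or more bear that out. This step's own barriers, 93.5 kcal/mol at B3LYP-D3(BJ)/def2-SVP and 97.8 kcal/mol at ωB97M-V/def2-TZVP, differ by 4.3 kcal/mol; the sum with the median, 97.1 kcal/mol, is 0.7 kcal/mol off, within the allowance. This step is one of the 343 steps counted.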